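`F[C:6]1(CC2CCC2)[N:1]=[N:9]1`

C6, the reacting carbon of `F[C:6]1(CC2CCC2)[N:1]=[N:9]1>>F[C:6]CC1CCC1.[N:1]#[N:9]`, bears a fluorine atom and a methylene group, and that methylene group links it to a cyclobutane ring. The step drawn here, read from left to right, is a loss of dinitrogen from a diazirine to a carbene. The reactant `F[C:6]1(CC2CCC2)[N:1]=[N:9]1` holds a three-membered ring of C6, N1 and N9, in which N1 and N9 are joined by a double bond and each is singly bonded to C6. C6 has four neighbours: fluorine, the methylene carbon, N1 and N9. Neither nitrogen atom carries a substituent. In this step C6-N1 and C6-N9 break, which opens that ring and releases both nitrogen atoms as one molecule. N1-N9 rises to a triple bond in the dinitrogen `N#N`. In the carbene `F[C:6]CC1CCC1`, C6 has two bonds, one to fluorine and one to the methylene carbon. The geometries come from B3LYP-D3(BJ)/def2-SVP; the barriers, electronic energies in the gas phase, count from the reactant at its lowest located minimum. This step's barrier is 35.6 kcal/mol at B3LYP-D3(BJ)/def2-SVP and 31.8 kcal/mol at B3LYP-D3(BJ)/def2-TZVP: it moves by -3.8 kcal/mol. In its class the 106 steps computed alike have a median move of -4.2 kcal/mol; between -5.3 kcal/mol and -3.4 kcal/mol fall eight of ten moves: this step lies inside that span. Take the barrier at B3LYP-D3(BJ)/def2-SVP of a next step computed alike and add the median of its class; the barrier at B3LYP-D3(BJ)/def2-TZVP should lie within 1.1 kcal/mol of that: no fewer than eight of ten counted steps lay within the allowance. For this step the sum of 35.6 kcal/mol and the median is 31.4 kcal/mol; the barrier at B3LYP-D3(BJ)/def2-TZVP is 31.8 kcal/mol, 0.4 kcal/mol away, within the allowance; without the median the distance is 3.8 kcal/mol. This step is one of the 106 steps counted.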